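`C[C:4]1=[C:1](N)[NH:7][C:2]1=O`

Start with the ring of atoms in which the bonds change: at the saddle point the reacting atoms C1, C4, C2 and N7 form a ring of four atoms. Now look at what you begin with, `C[C:4]1=[C:1](N)[NH:7][C:2]1=O`. C2 carries the carbonyl oxygen and is joined to both N7 and C4. C4 carries the methyl group, and C1 carries the amino group. What does the step do to this? Read the whole reaction, `C[C:4]1=[C:1](N)[NH:7][C:2]1=O>>C[C:4](=[C:2]=O)[C:1](=[NH2+])[NH-:7]`. N7-C2 breaks, and with that the molecule opens to a chain, `C[C:4](=[C:2]=O)[C:1](=[NH2+])[NH-:7]`. In the drawn product C2 is left with two neighbours, C4 and the oxygen, while N7 stays on C1 and bears a formal negative charge; the other nitrogen on C1 bears the positive one. C2-C4 rises to a double bond, as does the bond from C1 to the amino nitrogen, and C1-C4 drops to a single bond.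

So you have one bond to break and a shuffle of the bonds around it. The saddle point and the minima on both sides of it were optimised at B3LYP-D3(BJ)/def2-SVP in the gas phase. The other levels were then applied to those same structures as single points. Two things are open. How high is the climb to the saddle point? And how much does that number move when you change the level?

You need a convention before any energy is named: energies are given in electronic energy at B3LYP-D3(BJ)/def2-SVP in the gas phase, unless something else is named, and a barrier is counted from the minimum at the reactant end of the path.

Take the shifts one level at a time. The calculation finds that going from B3LYP-D3(BJ)/def2-SVP to M06-2X/def2-TZVP//B3LYP-D3(BJ)/def2-SVP, in electronic energy in the gas phase, raises the barrier, counted from the minimum at the reactant end of the path, by 3.1 kcal/mol. And the next level? There the calculation finds that going from B3LYP-D3(BJ)/def2-SVP to ωB97M-V/def2-TZVP//B3LYP-D3(BJ)/def2-SVP, in electronic energy in the gas phase, raises the barrier, counted from the minimum at the reactant end of the path, by 2.3 kcal/mol.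

Now you can read the barriers themselves in that order of levels: by the calculation, the barrier in electronic energy above the minimum at the reactant end of the path in the gas phase, always with the saddle point and the minima on both sides as optimised at B3LYP-D3(BJ)/def2-SVP, comes to 7.2 kcal/mol at B3LYP-D3(BJ)/def2-SVP, 10.3 kcal/mol at M06-2X/def2-TZVP and 9.6 kcal/mol at ωB97M-V/def2-TZVP.

What about the two ends of the path? At the geometry's own level the calculation gives a reaction energy in electronic energy between the minima at the two ends of the path at B3LYP-D3(BJ)/def2-SVP in the gas phase that comes to -3.4 kcal/mol. Next comes a reaction energy in electronic energy between the minima at the two ends of the path at M06-2X/def2-TZVP//B3LYP-D3(BJ)/def2-SVP in the gas phase that comes to -3.7 kcal/mol. For the remaining level the calculation gives a reaction energy in electronic energy between the minima at the two ends of the path at ωB97M-V/def2-TZVP//B3LYP-D3(BJ)/def2-SVP in the gas phase that comes to -3.0 kcal/mol.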